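Reacting atoms first, as drawn: `[BH3-:1][NH3+:3].C/[N:9]=[CH:7]/CC(F)F>>[BH2:1][NH2:3].C[NH:9][CH2:7]CC(F)F`. In the amine borane, B1 carries three hydrogens, H1 among them, and a formal minus charge; N3, bonded to B1, carries three hydrogens, H3 among them, and a formal plus charge. In the imine, N9 bears a methyl group and C7 bears one hydrogen and a methylene group, which leads on to a carbon with two fluorines. As drawn, from left to right, this step is a transfer of two hydrogens from an amine borane to an imine. Two bonds break, B1-H1 and N3-H3. Two bonds form, H1-C7 and H3-N9, and C7-N9 drops to a single bond. New in the products: C7 is a methylene carbon holding the former H1, and N9 is an amine nitrogen holding the former H3. B1 and N3 now bear two hydrogens each and no formal charge. The geometries come from B3LYP-D3(BJ)/def2-SVP; the barriers, electronic energies in the gas phase, count from the separated molecules. This step's barrier reads 3.4 kcal/mol at B3LYP-D3(BJ)/def2-SVP and 12.2 kcal/mol at ωB97M-V/def2-TZVP, a move by +8.8 kcal/mol. The class's own record, 73 steps computed alike: a median move of +7.3 kcal/mol, eight of ten from +6.9 kcal/mol to +8.7 kcal/mol: this step lies over the upper end of that span. Add the class's median to a barrier at B3LYP-D3(BJ)/def2-SVP: in eight of ten or more of these steps the sum lay within 1.4 kcal/mol of the barrier at ωB97M-V/def2-TZVP; on a next step of the class allow for as much. Left as it stands, this step's 3.4 kcal/mol at B3LYP-D3(BJ)/def2-SVP lies 8.8 kcal/mol from its barrier at ωB97M-V/def2-TZVP; adding the median gives 10.7 kcal/mol and leaves 1.5 kcal/mol: outside the allowance. This step belongs to the 73 steps counted.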